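Cyclopropyl member and methoxymethyl member, as drawn: `FC(F)[CH2:3][OH:7].C1CC1[CH:1]=[O:8]>>FC(F)[CH:3]=[O:7].C1CC1[CH2:1][OH:8]` and `FC(F)[CH2:3][OH:7].COC[CH:1]=[O:8]>>FC(F)[CH:3]=[O:7].COC[CH2:1][OH:8]`. The two reactions shown share their class: either one, taken from left to right as drawn, is an uncatalysed transfer of two hydrogens from an alcohol to a carbonyl group.

Same in both: the left-hand side holds the alcohol `FC(F)[CH2:3][OH:7]`, with O7, H3 and a difluoromethyl group on C3 and with H7 on O7. The right-hand side holds the aldehyde `FC(F)[CH:3]=[O:7]`, where O7 is the carbonyl oxygen on C3. The other molecule on the left-hand side is also an aldehyde, with its carbonyl group made up of C1 and O8: `C1CC1[CH:1]=[O:8]` in the cyclopropyl member, `COC[CH:1]=[O:8]` in the methoxymethyl member. On the right-hand side it stands as an alcohol: `C1CC1[CH2:1][OH:8]` in the cyclopropyl member, `COC[CH2:1][OH:8]` in the methoxymethyl member. For both reactions, the right-hand side has two bonds that the left-hand side lacks, H3-C1 and H7-O8. Two bonds of the left-hand side are gone, H3-C3 and O7-H7. C3-O7 rises to a double bond, and C1-O8 drops to a single bond. The one group that is changed is the substituent on C1: a cyclopropyl group in the cyclopropyl member, a methoxymethyl group in the methoxymethyl member. On both sides of each reaction it sits directly on C1, an atom whose bonds change, attached through a ring carbon in the cyclopropyl member and through its methylene carbon in the methoxymethyl member.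

The four numbers rest on the structures optimised at B3LYP-D3(BJ)/def2-SVP; gas phase and electronic energy are common to the four reaction energies; right-hand side less left-hand side, taken between the separate, relaxed molecules of the two sides: that is either member's reaction energy; lower means more negative or less positive, and a lower member is named only where the two differ by more than 1.0 kcal/mol. For the reaction energy at B3LYP-D3(BJ)/def2-SVP the calculation returns 11.9 kcal/mol for the cyclopropyl member and 4.4 kcal/mol for the methoxymethyl member; the methoxymethyl member's reaction energy is the lower of the two, by 7.5 kcal/mol. The cyclopropyl member's reaction energy at ωB97M-V/def2-TZVP amounts to 10.8 kcal/mol, the methoxymethyl member's to 4.0 kcal/mol: the methoxymethyl member is lower in reaction energy by 6.8 kcal/mol. On paper, the methoxymethyl member's reaction forwards and the cyclopropyl member's backwards add up to an exchange, whose energy is the methoxymethyl member's reaction energy less the cyclopropyl member's. Putting ωB97M-V/def2-TZVP in place of B3LYP-D3(BJ)/def2-SVP shifts the cyclopropyl member's reaction energy by -1.1 kcal/mol and the methoxymethyl member's by -0.4 kcal/mol: the difference goes from -7.5 kcal/mol to -6.8 kcal/mol, a change of 0.7 kcal/mol. For this class the count runs over 249 pairs, which draw on 225 reactions: the median sizes are 0.6 kcal/mol for the shift of a reaction energy and 0.5 kcal/mol for the change of a difference; in eight pairs out of ten the change stays at 1.2 kcal/mol or less; 157 pairs can be ranked at B3LYP-D3(BJ)/def2-SVP, and at ωB97M-V/def2-TZVP the ranking is unchanged in 139, reversed in none and lost, as too close, in 18; that count includes this pair. If the pair is a new one of this class, take the difference as it stands at B3LYP-D3(BJ)/def2-SVP and use that value at ωB97M-V/def2-TZVP: eight pairs out of ten stay within 1.2 kcal/mol; of the 157 ranked pairs the ranking survives in 139; single reaction energies are shifted more, but less than twice as much: 0.6 kcal/mol against 0.5 kcal/mol in the median; what is measured is the change of level, not the error of either level. This pair: a change of 0.7 kcal/mol in the difference, within the 1.2 kcal/mol that covers eight pairs in ten; at B3LYP-D3(BJ)/def2-SVP as at ωB97M-V/def2-TZVP, the lower reaction energy belongs to the methoxymethyl member.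

How often such an estimate holds was counted on some computed cases of the class; for further cases it may hold less often.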